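`C[C:9]1=[CH:2][CH2:1][CH:10]=[C:6](C(=O)C(F)(F)F)[CH2:7]1`

Bonds to sort out: H1-H7 has to be made, and H1-C1 and C7-H7 have to be broken, in `C[C:9]1=[CH:2][CH2:1][CH:10]=[C:6](C(=O)C(F)(F)F)[CH2:7]1>>C[c:9]1[cH:2][cH:1][cH:10][c:6](C(=O)C(F)(F)F)[cH:7]1.[H][H]`.

As drawn, from left to right, this step is a loss of dihydrogen from a cyclohexa-1,4-diene to an arene.

The starting molecule is the diene `C[C:9]1=[CH:2][CH2:1][CH:10]=[C:6](C(=O)C(F)(F)F)[CH2:7]1`. It is a six-membered carbon ring; reading round it gives C9, C2, C1, C10, C6, C7 and back to C9. The two double bonds as drawn are C2-C9 and C6-C10. The other two ring atoms, C1 and C7, are methylene carbons. C1 stands between C2 and C10 and carries H1 plus one unnamed hydrogen. C7 stands between C9 and C6 and carries H7 plus one unnamed hydrogen. C1 and C7 lie opposite each other, three bonds apart whichever way round the ring you count.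

The substituents sit on the alkene carbons: C9 bears a methyl group and C6 bears a trifluoroacetyl group, while C2 and C10 bear one hydrogen each. Both neighbours of C7 are therefore substituted carbons, and both neighbours of C1 carry hydrogen. Neither group has a bond on the list of changes.

Two bonds break, H1-C1 and C7-H7, and one forms, H1-H7, which gives `[H][H]`. In the ring, C1-C2, C1-C10, C9-C7 and C7-C6 are single as drawn in the diene and gain double-bond character. C2-C9 and C6-C10 are the two bonds whose order goes down.

The new thing in the product `C[c:9]1[cH:2][cH:1][cH:10][c:6](C(=O)C(F)(F)F)[cH:7]1` is the arene ring, with all six ring bonds drawn alike. C1 and C7 now bear one hydrogen each, and C7 stands between the methyl-bearing C9 and the trifluoroacetyl-bearing C6.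

B3LYP-D3(BJ)/def2-SVP, gas phase, for energies, geometries and harmonic frequencies alike; in this class one molecule passes through the saddle point, and both barriers count from the reactant at its lowest located minimum. The energy that vibrations keep at absolute zero, the zero-point energy, differs between starting point and saddle point: that difference is added. This reaction's barrier: 46.5 kcal/mol in electronic energy, 42.0 kcal/mol with zero-point energy; the correction is -4.5 kcal/mol. 74 reactions counted for the class: a median correction of -4.6 kcal/mol, four in five between -5.0 kcal/mol and -4.4 kcal/mol. Among these reactions a correction of -4.6 kcal/mol brought the electronic barrier to the one with zero-point energy, within a margin of 0.4 kcal/mol, in at least four cases in five. What the median correction gives here, 41.9 kcal/mol, misses the computed 42.0 kcal/mol by 0.1 kcal/mol: inside the margin.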